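`CC(=O)c1ccc(/[C:8](=[CH:4]/[CH:1]=[CH2:5])[CH:6]=[CH2:3])cc1`

What happens to the ring closure of a triene when the 4-acetylphenyl group on C8 gives way to a methylcarbamoyl group?

Which atoms react? The 4-acetylphenyl member is drawn as `CC(=O)c1ccc(/[C:8](=[CH:4]/[CH:1]=[CH2:5])[CH:6]=[CH2:3])cc1>>CC(=O)c1ccc([C:8]2=[CH:6][CH2:3][CH2:5][CH:1]=[CH:4]2)cc1`, and the methylcarbamoyl member as `CNC(=O)/[C:8](=[CH:4]/[CH:1]=[CH2:5])[CH:6]=[CH2:3]>>CNC(=O)[C:8]1=[CH:6][CH2:3][CH2:5][CH:1]=[CH:4]1`. In both, C5 and C3 are the ends of the chain, and C5-C3 forms. The drawn product holds a six-membered ring. C5-C1, C4-C8 and C6-C3 each drop to a single bond, while C1-C4 and C8-C6 each rise to a double bond.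

Where does the change sit? C8 lies inside the chain, bonded to C4 and to C6, and it keeps both of these neighbours in the product. C8 is neither an end of the new bond nor a neighbour of one. The varied group touches the reacting chain at C8 alone. Three questions are open: what becomes of the barrier, what becomes of the transition state, and where does the step end?

How high is the barrier in each member? The setting, unless another is named: electronic energy, ωB97M-V/def2-TZVP//B3LYP-D3(BJ)/def2-SVP, the gas phase, with a barrier measured from the reactant at its lowest located minimum. The calculation gives a barrier for the 4-acetylphenyl member of 29.2 kcal/mol in electronic energy above the reactant at its lowest located minimum at ωB97M-V/def2-TZVP//B3LYP-D3(BJ)/def2-SVP in the gas phase. Beside it stands a barrier for the methylcarbamoyl member of 28.2 kcal/mol in electronic energy above the reactant at its lowest located minimum at ωB97M-V/def2-TZVP//B3LYP-D3(BJ)/def2-SVP in the gas phase. Set side by side, the barrier in electronic energy above the reactant at its lowest located minimum at ωB97M-V/def2-TZVP//B3LYP-D3(BJ)/def2-SVP in the gas phase of the methylcarbamoyl member lies 1.1 kcal/mol below that of the 4-acetylphenyl member.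

Now the transition state itself. By bond order is meant the Wiberg bond order in the IAO basis, by charge the IAO charge, at B3LYP-D3(BJ)/def2-SVP. Where on the path does the saddle point stand? In the calculation, the transition state is central in both members. How far has the new bond C5-C3 come in each member, and what charge do its two end atoms carry? Here the two members are about the same in the share of its change in bond order that C5-C3 has made, the charge on C5 and the charge on C3, all at the transition state.

Where does the step end? At the product of each member, the reaction energy in electronic energy between the reactant and the product, each at its lowest located minimum at ωB97M-V/def2-TZVP//B3LYP-D3(BJ)/def2-SVP in the gas phase for the 4-acetylphenyl member, -21.0 kcal/mol, and that for the methylcarbamoyl member, -21.8 kcal/mol, are about the same.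

And with the barriers taken at the geometry's own level? There, the barrier in electronic energy above the reactant at its lowest located minimum at B3LYP-D3(BJ)/def2-SVP in the gas phase for the 4-acetylphenyl member, 26.6 kcal/mol, and that for the methylcarbamoyl member, 25.9 kcal/mol, are about the same.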